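`C[Si](C)(C)[CH:9]=[N+:2]=[N-:5].N#CC[C:4]#[CH:8]>>C[Si](C)(C)[C@@H:9]1[N:2]=[N:5][CH:8]=[C:4]1CC#N`

`[CH2:9]=[N+:2]=[N-:5].N#CC[C:4]#[CH:8]>>N#CC[C:4]1=[CH:8][N:5]=[N:2][CH2:9]1`

The two reactions drawn here belong to one class: read from left to right, each is a 1,3-dipolar cycloaddition of a diazo compound to an alkyne.

The alkyne partner is the same in the trimethylsilyl member and the hydrogen member: a terminal alkyne whose inner carbon, C4, carries a cyanomethyl group and whose end carbon, C8, carries a hydrogen. The diazo part also has the same core in both members: a chain of three atoms, C9, N2 and N5, with a positive formal charge on N2 and a negative one on N5. In both members two bonds form, C9-C4 and N5-C8, and as drawn no bond breaks. C9-N2 drops to a single bond, and C4-C8 drops from a triple to a double bond. The one group that is changed sits on C9, an atom that takes on a new bond: the trimethylsilyl member has a trimethylsilyl group there, bonded through silicon, beside one hydrogen, and the hydrogen member has a second hydrogen in its place. Each product is a neutral five-membered ring running C9, N2, N5, C8, C4, with a double bond between N2 and N5 and another between C4 and C8. C9 is the saturated ring carbon and keeps the varied group; C4 keeps the cyanomethyl group.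

A barrier means, for both members, the height above the separated molecules; the level B3LYP-D3(BJ)/def2-SVP and the gas phase hold for every barrier here; one set of geometries, from B3LYP-D3(BJ)/def2-SVP, serves both kinds of energy, and the harmonic frequencies come from there too; a gap is called only where it is larger than 1.0 kcal/mol; for the free energies every molecule counts as an ideal gas at 1 atm and 298.15 K; two freely moving molecules have become one body at the saddle point, which trades translation and rotation for vibration, and the free energy counts this trade where the electronic energy does not.

The trimethylsilyl member's barrier stands at 10.9 kcal/mol and the hydrogen member's at 11.5 kcal/mol in electronic energy; the gap, 0.6 kcal/mol, is too close to call.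

For the trimethylsilyl member the barrier in free energy is 25.3 kcal/mol, for the hydrogen member it is 24.1 kcal/mol: the two lie 1.2 kcal/mol apart, and the hydrogen member has the lower barrier.

From electronic energy to free energy the trimethylsilyl member's barrier moves by +14.4 kcal/mol and the hydrogen member's by +12.6 kcal/mol; the gap, the hydrogen member's barrier less the trimethylsilyl member's, goes from +0.6 kcal/mol to -1.2 kcal/mol: a move of 1.8 kcal/mol.

Taking the counted pairs of the class together, 327 pairs of 313 reactions, 12.8 kcal/mol is the median size of a barrier's move and 0.6 kcal/mol that of a gap's; eight of ten gaps move by 1.1 kcal/mol or less; the order that is called in electronic energy, in 226 pairs, stands in free energy in 196, is turned round in none and is too close to call in 30; this pair is one of those counted.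

When a further pair of the class is taken up, take the gap in electronic energy as the estimate of the gap in free energy, usually to within 1.1 kcal/mol; against a gap's 0.6 kcal/mol, a barrier's own median move is 12.8 kcal/mol: twice as much or more; what is counted is how the change of the kind of energy carries through a pair, not the error of the harmonic treatment.

This pair's gap moves by 1.8 kcal/mol, beyond the 1.1 kcal/mol that eight of ten keep; in electronic energy the two are too close to call; in free energy the hydrogen member has the lower barrier.

How often such an estimate holds was counted on some computed cases of the class; for further cases it may hold less often.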